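Two bonds have to be made in `FC(F)(F)[C:9](=[CH2:4])/[CH:2]=[CH:7]/CCC/[CH:1]=[CH:8]/C(F)(F)F>>FC(F)(F)[C:9]1=[CH:2][C@H:7]2CCC[C@@H:1]2[C@@H:8](C(F)(F)F)[CH2:4]1`: C4-C8 and C7-C1. No bond is lost outright. C4-C9, C2-C7 and C8-C1 each drop to a single bond, and C9-C2 rises to a double bond. A chain of three methylene groups links C7 to C1, and one trifluoromethyl group stands on C9 and another on C8. In the product, C4, C9, C2, C7, C1 and C8 form a six-membered ring, fused to a five-membered ring that holds the chain. As drawn, from left to right, this step is an intramolecular Diels-Alder reaction.

The saddle point and the minima on both sides were optimised at B3LYP-D3(BJ)/def2-SVP in the gas phase, and at the saddle point the ring fusion is trans. Each further level in this discussion is a single point on those geometries. Two questions are open. How high is the barrier at the geometry's own level, and what number does each further level attach to the same saddle point? How much energy does the closure of both rings carry at each level?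

Throughout, energies are given in electronic energy at B3LYP-D3(BJ)/def2-SVP in the gas phase, unless something else is named, and a barrier is counted from the reactant at its lowest located minimum. The saddle point carries a barrier in electronic energy above the reactant at its lowest located minimum at B3LYP-D3(BJ)/def2-SVP in the gas phase that comes to 20.3 kcal/mol. The same functional and basis set, minus the dispersion term, give a barrier in electronic energy above the reactant at its lowest located minimum at B3LYP/def2-SVP//B3LYP-D3(BJ)/def2-SVP in the gas phase that comes to 26.5 kcal/mol. Keeping the functional and dispersion term and changing the basis set alone brings a barrier in electronic energy above the reactant at its lowest located minimum at B3LYP-D3(BJ)/def2-TZVP//B3LYP-D3(BJ)/def2-SVP in the gas phase that comes to 23.7 kcal/mol. A second functional on the original basis set brings a barrier in electronic energy above the reactant at its lowest located minimum at PBE0-D3(BJ)/def2-SVP//B3LYP-D3(BJ)/def2-SVP in the gas phase that comes to 18.0 kcal/mol. A third functional with a basis set of its own brings a barrier in electronic energy above the reactant at its lowest located minimum at M06-2X/6-31G(d)//B3LYP-D3(BJ)/def2-SVP in the gas phase that comes to 22.0 kcal/mol. A fourth functional brings a barrier in electronic energy above the reactant at its lowest located minimum at ωB97X-D/def2-TZVP//B3LYP-D3(BJ)/def2-SVP in the gas phase that comes to 27.3 kcal/mol.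

Now the reaction energies, in the same sequence. The closure of both rings carries a -37.2 kcal/mol reaction energy in electronic energy between the separate, relaxed molecules of the two sides at B3LYP-D3(BJ)/def2-SVP in the gas phase. Beside it stands a -33.1 kcal/mol reaction energy in electronic energy between the separate, relaxed molecules of the two sides at B3LYP/def2-SVP//B3LYP-D3(BJ)/def2-SVP in the gas phase, and next comes a -30.4 kcal/mol reaction energy in electronic energy between the separate, relaxed molecules of the two sides at B3LYP-D3(BJ)/def2-TZVP//B3LYP-D3(BJ)/def2-SVP in the gas phase. The second functional brings a -48.0 kcal/mol reaction energy in electronic energy between the separate, relaxed molecules of the two sides at PBE0-D3(BJ)/def2-SVP//B3LYP-D3(BJ)/def2-SVP in the gas phase. The third brings a -43.1 kcal/mol reaction energy in electronic energy between the separate, relaxed molecules of the two sides at M06-2X/6-31G(d)//B3LYP-D3(BJ)/def2-SVP in the gas phase, and the fourth a -39.4 kcal/mol reaction energy in electronic energy between the separate, relaxed molecules of the two sides at ωB97X-D/def2-TZVP//B3LYP-D3(BJ)/def2-SVP in the gas phase.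

The shifts of the barrier come last, again in the same sequence. For the first single point, set against B3LYP-D3(BJ)/def2-SVP, B3LYP/def2-SVP//B3LYP-D3(BJ)/def2-SVP raises the barrier, counted from the reactant at its lowest located minimum, by 6.2 kcal/mol, both in electronic energy in the gas phase. For the second, set against B3LYP-D3(BJ)/def2-SVP, B3LYP-D3(BJ)/def2-TZVP//B3LYP-D3(BJ)/def2-SVP raises the barrier, counted from the reactant at its lowest located minimum, by 3.5 kcal/mol, both in electronic energy in the gas phase. For the third, set against B3LYP-D3(BJ)/def2-SVP, PBE0-D3(BJ)/def2-SVP//B3LYP-D3(BJ)/def2-SVP lowers the barrier, counted from the reactant at its lowest located minimum, by 2.3 kcal/mol, both in electronic energy in the gas phase. For the fourth, set against B3LYP-D3(BJ)/def2-SVP, M06-2X/6-31G(d)//B3LYP-D3(BJ)/def2-SVP raises the barrier, counted from the reactant at its lowest located minimum, by 1.8 kcal/mol, both in electronic energy in the gas phase. For the fifth, set against B3LYP-D3(BJ)/def2-SVP, ωB97X-D/def2-TZVP//B3LYP-D3(BJ)/def2-SVP raises the barrier, counted from the reactant at its lowest located minimum, by 7.0 kcal/mol, both in electronic energy in the gas phase.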